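`Cl[B-:1](Cl)([CH2:5][CH:8]=[CH2:2])[N+:9](C1CCC1)=[CH2:3]>>Cl[B:1](Cl)[N:9](C1CCC1)[CH2:3][CH2:2][CH:8]=[CH2:5]`

`CC(C)(C)[N+:9]([B-:1](Cl)(Cl)[CH2:5][CH:8]=[CH2:2])=[CH2:3]>>CC(C)(C)[N:9]([B:1](Cl)Cl)[CH2:3][CH2:2][CH:8]=[CH2:5]`

Each of the two reactions drawn here, read from left to right, is a transfer of the allyl group from boron to the imine carbon within the adduct of an allylborane with an imine, over a ring of six, giving an aminoborane.

The single change between the two structures is the group on N9: the cyclobutyl member has a ring of four carbons there, attached through one ring carbon, and the tert-butyl member has a tert-butyl group, attached through its central carbon. Everything else is drawn alike, labels included, so one description covers both. Each reactant is a single molecule with two formal charges. B1 is negative and carries two chlorines, N9 and the allyl chain, which is attached through C5 and has its double bond between C8 and C2. N9 is positive and double-bonded to the methylene carbon C3. Note for later: the ring of reacting atoms runs B1, N9, C3, C2, C8, C5, six atoms. C2-C3 forms and C5-B1 breaks. C2-C8 drops to a single bond, C8-C5 rises to a double bond, and N9-C3 drops to a single bond. The changed group sits directly on N9, an atom of that ring, and its own bonds stay as drawn. Each product is a neutral aminoborane: N9 holds the changed group, B1 with its two chlorines, and the chain C3, C2, C8, C5, which ends in a terminal alkene.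

Gaps of 1.0 kcal/mol or less are left uncalled; either member's barrier starts from the reactant at its lowest located minimum; the numbers compared are barriers at B3LYP-D3(BJ)/def2-SVP in the gas phase; both kinds of energy rest on the geometries computed at B3LYP-D3(BJ)/def2-SVP, and the harmonic frequencies are computed there too; for the free energies every molecule counts as an ideal gas at 1 atm and 298.15 K. Each member's transition state is a boat; the chair paths are not compared here.

For the cyclobutyl member the barrier in electronic energy is 13.6 kcal/mol, for the tert-butyl member it is 16.1 kcal/mol; between the two lies a gap of 2.5 kcal/mol, the cyclobutyl member being the lower.

The cyclobutyl member comes to a barrier of 16.0 kcal/mol in free energy, the tert-butyl member to one of 17.4 kcal/mol: the cyclobutyl member has the lower barrier, by 1.4 kcal/mol.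

Going from electronic energy to free energy, the barrier of the cyclobutyl member moves by +2.4 kcal/mol, that of the tert-butyl member by +1.3 kcal/mol; the tert-butyl member's barrier less the cyclobutyl member's makes a gap of +2.5 kcal/mol before the change and of +1.4 kcal/mol after, a move of 1.1 kcal/mol.

For the 182 pairs counted in this class, which 134 reactions make up, barriers move by 1.6 kcal/mol in the median, gaps by 0.3 kcal/mol, each taken without its sign; in eight of ten pairs the gap moves by 0.6 kcal/mol at most; of the 117 pairs with a called gap in electronic energy the order is the same in free energy for 106, the other way round for none and too close to call for 11; the class's count takes in this pair too.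

Turning to a further pair of the class, the estimate of the gap in free energy is the gap in electronic energy, to within 0.6 kcal/mol in eight cases of ten; the barriers themselves move at least twice as far: 1.6 kcal/mol in the median against 0.3 kcal/mol; how true the harmonic treatment is lies outside these numbers.

For this pair the gap's move is 1.1 kcal/mol: beyond the 0.6 kcal/mol that covers eight cases of ten; the order of the two holds, with the cyclobutyl member the lower in electronic energy as in free energy.

How often such an estimate holds was counted on some computed cases of the class; for further cases it may hold less often.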